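Problem. The reaction is `[H]/N=[C:7]([C:6](N)=O)/[C:1](C)=[N:4]/[H]>>C[C:1]([NH:4][C:6](N)=O)=[C:7]=N`, one molecule on each side. How high is the barrier, and is the transition state early or late? What follows is electronic energy at B3LYP-D3/TZVP in the gas phase wherever nothing else is named, with each barrier counted from the reactant as the data set optimised it on its own. The energies are the RGD1 data set's own, at B3LYP-D3/TZVP; the set assigned the saddle point to this reaction with a trained classifier and reports no path followed from it at a DFT level; bond orders and charges are ours, at B3LYP-D3(BJ)/def2-SVP on the data set's geometries.

Solution. Read the reactant as drawn. C7 carries an imine nitrogen, the amide carbonyl carbon C6, and C1. C1 carries a methyl group and a double bond to the imine nitrogen N4. In the product the amide carbon C6 sits on N4, which keeps its hydrogen, so the amide has become a urea. C7 has no bond to C6 there and is drawn with two double bonds, one to C1 and one to its own nitrogen.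

Setting the two drawings side by side gives the bond list. C6-N4 forms. C6-C7 breaks. C7-C1 rises to a double bond, and C1-N4 drops to a single bond. No hydrogen changes its place. The atoms C6, C7, C1 and N4 make up a ring of four atoms at the saddle point, with the amide carbon held between the carbon it is drawn on in the reactant and the nitrogen it is drawn on in the product.

What does that four-atom ring look like at the saddle point? The geometry shows C6-N4 at 1.57 Å and C6-C7 at 2.20 Å at the transition state. How far has each of these two bonds come? Here the charges are IAO charges and the bond orders are of Wiberg's kind, in the IAO basis, at B3LYP-D3(BJ)/def2-SVP on the data set's geometries. The calculation gives a C6-N4 bond order of 0.74 at the transition state and a C6-C7 bond order of 0.33. In shares of the whole change, C6-N4 has made 64% of its change in bond order, and C6-C7 has made 65% of its change in bond order. And the two bonds of the backbone? For these the calculation gives a C7-C1 bond order of 1.08 and a C1-N4 bond order of 1.62.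

Where does the saddle point stand between the two sides? By the calculation, on average the two forming and breaking bonds stand at 64% of their change in bond order, and the transition state is late.

What does the shift of the amide carbon cost? The calculation gives a 62.1 kcal/mol barrier in electronic energy at B3LYP-D3/TZVP in the gas phase (above the reactant as the data set optimised it on its own). How do the two sides compare in energy? The calculation gives a reaction energy of 10.7 kcal/mol in electronic energy at B3LYP-D3/TZVP in the gas phase (between the molecules of the two sides, each as the data set optimised it on its own). For the way back it gives a reverse barrier of 51.4 kcal/mol in electronic energy at B3LYP-D3/TZVP in the gas phase (above the product as the data set optimised it on its own).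

Answer: a barrier of 62.1 kcal/mol in electronic energy at B3LYP-D3/TZVP in the gas phase (above the reactant as the data set optimised it on its own); a late transition state.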